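Compound P, `[c:9]1(c(-c2[nH]c3cccc(F)c3n2)cn[cH:6][c:1]1-[c:10]1[c:8](c(C#N)cc[cH:7]1)[F:3])[N:4]1CC[C@H](N)C1`, starts at a nitrile on a benzene ring; walk round that ring to C10, bonded to C1 of a pyridine ring that also carries a fluorobenzimidazole and an aminopyrrolidine. Compound Q, `c1c(C(F)(F)F)c(c(Cl)cc1)C(=O)c1[cH:20][n:16]([c:14]2[n:15]cccc12)-[c:12]1[c:19](cc(C(O)=O)c[cH:18]1)[F:11]`, starts at a carboxylic acid on a benzene ring; walk round that ring to C12, bonded to N16 of a pyrrolopyridine with an aryl ketone on its far side. In each the step is a biaryl-type turn through the plane. Both axes leave a benzene ring, but in compound P the partner atom is a carbon in a pyridine ring, and in compound Q it is a nitrogen in a pyrrole ring. The neural network potential OrbMol v2 gave both energies and geometries. Take compound P first, and keep the ring edges in view. Next to the axis of compound P, C8 bears a fluorine, C7 bears a hydrogen, C9 bears a nitrogen substituent and C6 bears a hydrogen. Going through the plane brings C9 of compound P past C7 and C6 past C8. Now follow the turn itself. The angle between the two ring planes of compound P is about 60° at the start, 4° in the transition state and about 55° at the end. At the saddle point the dihedral angle C9-C1-C10-C8 of compound P comes to 175°. Note that N4 is the pyrrolidine nitrogen bonded to C9, and H7 sits on C7. On the edge where C9 of compound P faces C7, the closest contact at the saddle point is N4···H7 at 2.02 Å. At the transition state, where C6 of compound P meets C8, H6···F3 is down to 1.95 Å. Then check the hinge. The angle C6-C1-C10 of compound P keeps the value 120° from start to end. C1-C10 of compound P is 1.48 Å at the start, 1.51 Å at the transition state and 1.48 Å at the end. Compound Q gets the same walk. Of the four atoms beside the axis of compound Q, C14 belongs to a fused ring, C20 bears a hydrogen, C19 bears a fluorine and C18 bears a hydrogen. In the flat form of compound Q C14 lines up with C18, and C20 with C19. The angle between the two ring planes of compound Q reads 0° in the transition structure, against about 45° at the start and about 45° at the end. The dihedral angle C14-N16-C12-C19 of compound Q measures 180° in the transition state. Here N15 is the pyridine nitrogen bonded to C14, and H18 sits on C18. Where C14 of compound Q passes C18, the nearest approach is N15···H18 at 2.11 Å. On the edge where C20 of compound Q faces C19, the closest contact at the saddle point is H20···F11 at 1.99 Å. The angle C20-N16-C12 of compound Q stays at 126° throughout. N16-C12 of compound Q moves from 1.41 Å through 1.42 Å at the transition state to 1.41 Å. Time for the energies, counted the same way for both. Barriers start from the starting form, as gas-phase electronic energy. The calculation yields a saddle point 11.1 kcal/mol above the start for compound P, and alongside it a barrier of 3.2 kcal/mol for compound Q. Each barrier comes from one starting conformer only. Counted from the start, the final form of compound P is 1.3 kcal/mol higher. The path also carries a return barrier of compound P of 9.8 kcal/mol. The end of compound Q lies at 0.0 kcal/mol against the start, which counts as level. From compound Q to compound P the barrier goes up by 7.9 kcal/mol. Away from the axes, compound P has its nitrile and benzimidazole, and compound Q its acid and aryl ketone. The molecules differ in more than the groups next to the axis. A caveat on the path goes in the margin. One way over the top was computed for each molecule, and others may exist. Last, a note on where the energies come from. The potential was trained to match ωB97M-V in def2-TZVPD.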